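`[N-:6]=[N+:9]=[O:7].COC[CH:8]=[C:5](C)C>>COC[C@@H:8]1[O:7][N:9]=[N:6][C:5]1(C)C`

`[N-:6]=[N+:9]=[O:7].CC(C)(C)O[CH:8]=[C:5](C)C>>CC(C)(C)O[C@@H:8]1[O:7][N:9]=[N:6][C:5]1(C)C`

One class holds both reactions shown: taken from left to right as drawn, either one is a 1,3-dipolar cycloaddition of nitrous oxide to an alkene.

Both reactions share one left-hand partner, nitrous oxide, `[N-:6]=[N+:9]=[O:7]`: an open chain of three atoms with N9 in the middle, a formal negative charge on N6 and a formal positive charge on N9. In both, the second left-hand partner is an alkene whose double bond joins C8 to C5, and C5 carries two methyl groups. Each right-hand side is a single neutral molecule with a five-membered ring of O7, N9, N6, C5 and C8. The right-hand side has two bonds that the left-hand side lacks: O7-C8 and N6-C5 form. C8-C5 drops to a single bond, and O7-N9 drops to a single bond. The formal charges of the left-hand side are gone on the right. The one group that differs sits on C8, an atom whose bonds change, on both sides of each reaction. In the methoxymethyl member, C8 carries the methoxymethyl group, joined through its methylene carbon. In the tert-butoxy member, C8 carries the tert-butoxy group, joined through its oxygen atom. On the right-hand side, C8 is the ring carbon bonded to O7 and C5.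

The level B3LYP-D3(BJ)/def2-SVP and electronic energy are common to the four reaction energies; lower means further towards the negative; at 1.0 kcal/mol or less apart, two reaction energies are too close to call; reactants and products keep their gas-phase structures, and the solvent model is applied to these in a single-point calculation; one definition serves both members: right-hand side less left-hand side, taken between the separate, relaxed molecules of the two sides. The methoxymethyl member's reaction energy in the gas phase amounts to -10.6 kcal/mol, the tert-butoxy member's to -12.8 kcal/mol: a difference of 2.2 kcal/mol, and the tert-butoxy member lies lower. In a conductor-like polarizable continuum model of toluene the methoxymethyl member shows a reaction energy of -11.3 kcal/mol, the tert-butoxy member one of -13.6 kcal/mol: a difference of 2.3 kcal/mol, and the tert-butoxy member lies lower. On paper, the tert-butoxy member's reaction forwards and the methoxymethyl member's backwards add up to an exchange, whose energy is the tert-butoxy member's reaction energy less the methoxymethyl member's. The step from the gas phase to the conductor-like model of toluene changes the reaction energy of the methoxymethyl member by -0.7 kcal/mol and that of the tert-butoxy member by -0.8 kcal/mol; the difference between the two changes by 0.1 kcal/mol, from -2.2 kcal/mol to -2.3 kcal/mol. From 211 reactions of this class 242 pairs were formed and counted: a pair's difference changes by a median of 0.3 kcal/mol, against 1.0 kcal/mol for a reaction energy alone, both as sizes; in eight pairs out of ten the change is 0.6 kcal/mol or less; a lower member is named in the gas phase in 177 pairs; in the conductor-like model of toluene that member stays lower in 166, gives way in none, and the call is too close in 11; this pair is one of the pairs counted for the class. Looking ahead to the next pair of this class, the difference in the gas phase serves as the estimate in the conductor-like model of toluene, to within 0.6 kcal/mol eight times out of ten; the lower member stays the lower in 166 of 177 pairs that can be ranked; one reaction energy alone shifts by 1.0 kcal/mol in the median, at least double the 0.3 kcal/mol of a difference; the counts compare one setting with the other and give no verdict on the continuum model. Held against that rule, this pair's difference changes by 0.1 kcal/mol, within the rule's 0.6 kcal/mol; in the gas phase as in the conductor-like model of toluene, the lower reaction energy belongs to the tert-butoxy member.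

How often such an estimate holds was counted on some computed cases of the class; for further cases it may hold less often.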